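What exactly is "the barrier" of this step, when one saddle point can carry several numbers?

Let us read the structures together: `COc1ccc2[nH]c([S@@+]([O-])Cc3nc4scc(-c5ccc(Cl)cc5)c4[c:2]([Cl:7])n3)nc2c1.C[NH:8]C>>COc1ccc2[nH]c([S@@+]([O-])Cc3nc4scc(-c5ccc(Cl)cc5)c4[c:2]([NH+:8](C)C)n3)nc2c1.[Cl-:7]`. C2 is a ring carbon that bears Cl7. One of its ring neighbours is a nitrogen, and the other is a fusion carbon shared with the five-membered ring that holds sulfur. N8 carries two methyl groups and one hydrogen; in the product it keeps all three and bears a formal positive charge, and chloride is the second product.

In kind, the step is an attack by a neutral amine on a chlorine-bearing heteroaryl carbon. C2-N8 forms and C2-Cl7 breaks. Two neutral reactants give a cation and an anion.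

So what is open? How high does the saddle point stand, in which kind of energy, and counted from where?

We need one setting to begin with: barriers count from the isolated molecules, in gas-phase electronic energy, unless said otherwise. The source of both geometries and energies is a neural network potential named OrbMol v2. For the step as drawn, the calculation yields a barrier of 5.3 kcal/mol, in electronic energy, above the isolated molecules. The path started from a single starting conformer.

Now we go over to free energy, and one term needs explaining. In the treatment after Grimme, the entropy of each vibration lies between that of a harmonic oscillator and that of a free rotor, the softer the vibration the closer to the rotor, while zero-point energy and enthalpy stay harmonic. With that treatment, on the scale of free energy (298 K and 1 atm, low modes treated after Grimme), the barrier from the separated molecules lies 15.3 kcal/mol higher than in electronic energy. The saddle point then carries a barrier of 20.6 kcal/mol, in free energy, above the separated molecules.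

The second question concerns the zero. Two reactants offer two of them: each molecule on its own, or both bound in one minimum. The second zero gives a barrier of 13.2 kcal/mol, in electronic energy, above the complex of the two partners. Set side by side, counting from the complex of both partners instead of the isolated molecules puts 7.9 kcal/mol on the electronic barrier. The free-energy count on that second zero gives a barrier of 15.7 kcal/mol, in free energy, above the partners' complex.

This step has a reaction energy of -12.1 kcal/mol, in electronic energy, between the minima at either end, the products staying together as an ion pair (a count that starts at the reactant complex). The potential approximates ωB97M-V in def2-TZVPD. To agree with DFT on like steps, the energy of the saddle point was lowered by three tenths of a kcal/mol.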